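How far along its path does the saddle point of this step lie, and where does that place it among steps of its kind?

Let us begin with the ring of atoms in which the bonds change, and read it off the reaction as drawn: `[CH:4]#[N+:8][NH-:9].CC[C:1](C)=[CH2:6]>>CC[C@:1]1(C)[CH:4]=[N:8][NH:9][CH2:6]1`.

As drawn, from left to right, this step is a 1,3-dipolar cycloaddition of a nitrile imine to an alkene.

Take the atoms one at a time. At the saddle point the reacting atoms form a ring of five: C4, N8, N9, C6 and C1, in that order around the ring. Three of them come from one partner and two from the other.

The three-atom partner, `[CH:4]#[N+:8][NH-:9]`, is a chain running from C4 through N8 to N9. C4 is joined to N8 by a triple bond, N8 carries a formal positive charge, and N9 carries a formal negative charge. The other partner, `CC[C:1](C)=[CH2:6]`, is an alkene with a double bond between C1 and C6.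

Now look at what has to happen to those atoms. Two new bonds are needed to close the ring. C4-C1 forms, joining the carbon end of the chain to the substituted alkene carbon. N9-C6 forms, joining the nitrogen end of the chain to the methylene end of the alkene. Two bonds already present change as well. C4-N8, a triple bond in the reactant, drops to a double bond in the product. C1-C6 drops to a single bond. N8-N9 is drawn as a single bond on both sides of the arrow. The formal charges on N8 and N9 are gone in the product, `CC[C@:1]1(C)[CH:4]=[N:8][NH:9][CH2:6]1`, which is a five-membered ring holding two adjacent nitrogens.

Next, ask what each reacting atom carries beyond the bonds we have just named. On the chain the substitution is as plain as it can be: C4 bears one hydrogen, N9 bears one hydrogen, and N8 bears no group at all. On the alkene the two ends differ. C6 is a methylene end with two hydrogens. C1 bears a methyl group and an ethyl group, and in the product these two groups, C4 and C6 make C1 a stereocentre, drawn with a defined configuration.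

A bond's progress is the share made of its change in Wiberg bond order from end to end of the path; the energies, electronic, in the gas phase, at B3LYP-D3(BJ)/def2-SVP, count from the complex of the two partners.

This step's barrier is 13.8 kcal/mol and its reaction energy -54.4 kcal/mol.

The saddle point has C4-C1 at 2.29 Å (bond order 0.26) and N9-C6 at 2.41 Å (bond order 0.24).

25%: so far, on the mean, the two forming bonds have come at the saddle point; over 273 steps of the class, computed alike, the median is 23%, and the middle eight tenths run from 19% to 26%: this step lies at the upper edge of that span.

These steps split at their median reaction energy, -56.0 kcal/mol: the more downhill half has its saddle points at a median of 22%, the other half at 25%: in this class the bonds have come less far at the saddle points of the more downhill steps; this step is of the less downhill half.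

Three classes, computed alike and ordered by their median reaction energies, each with that median and, behind it, the median of how far the bonds have come at its saddle points: this step's class, 273 steps: -56.0 kcal/mol, 23%; a cycloreversion of a primary ozonide to a carbonyl oxide and a carbonyl compound, 32 steps: -10.1 kcal/mol, 54%; a loss of dihydrogen from a five-membered ring (a 1,4-elimination across the ring), 128 steps: +10.1 kcal/mol, 47%.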